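Start with the groups on the reacting atoms, and read them off this reaction: `C/C(N)=[N+:1](\[O-:4])[CH2:9]C>>C/C(N)=[N:1]\[O:4][CH2:9]C`. The steps of one class all share one pattern of changing bonds between the same elements; in this step a carbon-oxygen bond forms and a carbon-nitrogen bond breaks; the members are steps that start from one molecule, taken from a public data set and computed anew. The class takes in which changing bonds share an atom and leaves out all else in a structure; in size the members go up to 10 non-hydrogen atoms. What does N1 carry in the reactant? It has three neighbours: the oxygen O4, the methylene carbon C9, and a carbon joined to it by a double bond, which bears a methyl group and an amino group. N1 has a formal positive charge. O4 is bonded to N1 alone and has a formal negative charge, so the two charges sit on adjacent atoms and the molecule as a whole is neutral. And what sits on C9? Beside its two hydrogens it has a methyl group, so C9 is the methylene end of an ethyl group on N1. Which atom do the two changing bonds share? They share C9: C9-N1 breaks and C9-O4 forms. N1 and O4 are bonded to each other, so the ethyl group passes from one atom to its direct neighbour. What is new in the product? O4 now bears the ethyl group through the new C9-O4 bond, N1 now has two neighbours, and both atoms are formally neutral. On geometries from B3LYP-D3(BJ)/def2-SVP throughout: electronic energies in the gas phase, with barriers from the minimum at the reactant end of the path. This step's barrier reads 65.9 kcal/mol at B3LYP/def2-SVP and 66.9 kcal/mol at B3LYP-D3(BJ)/def2-SVP, a move by +1.0 kcal/mol. Of its class 145 steps are computed alike: for them that move has a median of +0.8 kcal/mol, and eight of ten lie between +0.2 kcal/mol and +1.2 kcal/mol: this step lies inside that span. What to allow for on a next step of this class computed alike: 0.6 kcal/mol around the barrier at B3LYP/def2-SVP with the class's median added, as in eight of ten or more of these steps. Two distances for this step: 1.0 kcal/mol between its barriers at B3LYP/def2-SVP and at B3LYP-D3(BJ)/def2-SVP as they stand, 0.2 kcal/mol once the median is added (66.7 kcal/mol): the latter is within the allowance. This step belongs to the 145 steps counted.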